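Which bonds change in this step, and what sits at the atoms that react?

Look at the reaction as drawn, `C[C:7](=O)[O:4]/[CH:1]=[CH:2]\[CH:3]=[N:5]\C1CCCC1>>C[C:7](=O)[N:5](C1CCCC1)/[CH:3]=[CH:2]\[CH:1]=[O:4]`: O4 carries an acetyl group, whose carbonyl carbon C7 bears a methyl group, and N5 carries a cyclopentyl group. As drawn, from left to right, this step is a 1,5-shift of an acyl group from oxygen to nitrogen.

The reactant has an enol ester at one end of the chain C1, C2, C3 and an imine at the other end: O4 is bonded to C1, and N5 is bonded to C3. The product has an amide at N5 and an aldehyde at C1. N5-C7 forms and O4-C7 breaks. C1-O4 rises to a double bond, and C2-C1 drops to a single bond. C3-C2 rises to a double bond, and N5-C3 drops to a single bond. N5 has two carbon neighbours in the reactant and three in the product, while O4 has two in the reactant and one in the product, C1. C7 is the carbonyl carbon of an ester in the reactant and of an amide in the product.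

Barriers are told in electronic energy, at B3LYP-D3(BJ)/def2-SVP; no structure was relaxed in a solvent model: each such model acts on the gas-phase geometries as they are; as its zero a barrier has the reactant at its lowest located minimum. For this step a barrier of 14.4 kcal/mol in the gas phase stands beside one of 12.5 kcal/mol in a conductor-like polarizable continuum model of acetonitrile: the change of medium shifts the barrier by -1.9 kcal/mol. With 155 steps of this class counted, the median of the shifts is -1.8 kcal/mol, and -2.9 kcal/mol to -0.5 kcal/mol is the span of eight in ten; this step belongs to those counted and lies within that span. With a further step of the class in view, the class's rule gives that step's barrier in the conductor-like model of acetonitrile as the one in the gas phase less 1.8 kcal/mol, the margin being 1.3 kcal/mol, the farthest that the span runs from its median; the margin is on the shift alone, not on how true the continuum model is; the margin of this class is larger than half of its median shift (1.3 kcal/mol against 1.8 kcal/mol): in eight of ten counted steps the barrier shifts the same way, by -2.9 kcal/mol at one end and -0.5 kcal/mol at the other. This step's barrier by the rule is 14.4 kcal/mol less 1.8 kcal/mol, which is 12.6 kcal/mol, while the conductor-like model of acetonitrile gives 12.5 kcal/mol, a distance of 0.1 kcal/mol, inside the margin; with nothing taken off the gap would be 1.9 kcal/mol.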